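Looking at `Brc1ccc([C@@H:4]([CH:8]=[CH2:1])[O:2][C:9]#[N:7])cc1` on the board, the forecaster thought at once of a sigmatropic shift through a single cyclic transition state. Let us follow that reading before we bring in any number.

What the drawing gives us is plain enough. O2 sits on C4, and C4 also carries the bromophenyl ring and the vinyl group made of C8 and C1. O2 is tied through C9 to N7. On the way to `Brc1ccc(/[CH:4]=[CH:8]/[CH2:1][N:7]=[C:9]=[O:2])cc1`, N7-C1 forms and O2-C4 breaks. The atoms O2, C9, N7, C1, C8 and C4 make up the ring of six reacting atoms.

Now the retold reasoning. The forecaster reasoned that the benzylic position of C4 should make the carbon-oxygen bond weak, and that any partial positive charge there would be spread into the aryl ring. It reasoned further that the product would profit from an alkene conjugated with that ring. To the forecaster, both effects should pull the barrier down. For the geometry, the forecaster expected the oxygen to leave the benzylic carbon readily, while the approach of nitrogen to the terminal carbon would lag. The forecaster pictured a forming bond that should still be long next to a breaking bond that should already be stretched. The forecaster judged that breaking would be advanced and making would be behind, and with energy expected to be released it concluded that the transition state would be central.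

We turn to the calculation, geometry first. The optimised saddle point has a single imaginary frequency of 195i cm-1, and we ask where the nitrogen stands in it. We find N7-C1 at 2.69 Å at the transition state. On that distance, the forecast of 2.25 Å for N7-C1 came out 0.44 Å too short. For scale, the finished bond is N7-C1 at 1.44 Å at the product end of the path.

Next the bond to oxygen. It starts as O2-C4 at 1.48 Å at the reactant end of the path, and at the saddle point we have O2-C4 at 1.99 Å at the transition state. The forecast of 2.05 Å for O2-C4 came out 0.06 Å too long, which counts as a hit.

How high is the climb? A word on conventions before we write an energy on the board: unless something else is named, an energy here is an electronic energy at ωB97M-V/def2-TZVP on geometries from B3LYP-D3(BJ)/def2-SVP in the gas phase, and a barrier is counted from the minimum at the reactant end of the path. The step then shows a barrier in electronic energy above the minimum at the reactant end of the path at ωB97M-V/def2-TZVP//B3LYP-D3(BJ)/def2-SVP in the gas phase that comes to 14.7 kcal/mol. As to this height, the blind forecast of 20.0 kcal/mol for the barrier in electronic energy above the minimum at the reactant end of the path at ωB97M-V/def2-TZVP//B3LYP-D3(BJ)/def2-SVP in the gas phase came out 5.3 kcal/mol too high. The other end of the path is reached with a -28.9 kcal/mol reaction energy in electronic energy between the minima at the two ends of the path at ωB97M-V/def2-TZVP//B3LYP-D3(BJ)/def2-SVP in the gas phase.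

What remains is how far the two bonds have come at the saddle point. One more convention: by bond order is meant the Wiberg bond order in the IAO basis, by charge the IAO charge, at B3LYP-D3(BJ)/def2-SVP. In those terms O2-C4 has made 56% of its change in bond order at the transition state, whereas N7-C1 has made 10% of its change in bond order. On average the two forming and breaking bonds stand at 33% of their change in bond order. Regarding the place of the saddle point on the path, the blind forecast that the transition state would be central does not hold: this is an early transition state.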